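`C1[CH:3]=[CH:6][CH:2]=[CH:4]1.COC(=O)[C:5](OC(C)=O)=[CH2:9]`

What stays the same in both reactions? Both start from the diene `C1=CCC=C1`, and both partners have a methylene end C9 double-bonded to C5, with the ester group on C5. The acetoxy member, drawn in full, is `C1[CH:3]=[CH:6][CH:2]=[CH:4]1.COC(=O)[C:5](OC(C)=O)=[CH2:9]>>COC(=O)[C@:5]1(OC(C)=O)[C@@H:4]2C[C@@H:3]([CH:6]=[CH:2]2)[CH2:9]1`. The ethyl member differs at one place: an ethyl group stands on C5 where the acetoxy member has its acetoxy group. In both, C3-C9 and C4-C5 form in the same step, C9-C5, C3-C6 and C2-C4 drop to single bonds and C6-C2 rises to a double bond. The varied group sits on C5, an atom that gains a bond.

A sceptic wants three things settled before saying anything about this exchange. What does it do to the barrier? Does it act on the bond at C5 alone, or on C3-C9 at the methylene end as well? And where does the step end?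

A barrier needs a convention before it can be compared: unless something else is named, an energy here is an electronic energy at ωB97M-V/def2-TZVP on geometries from B3LYP-D3(BJ)/def2-SVP in the gas phase and a barrier is counted from the separated molecules. The members are compared by their exo transition states, and the endo ones are left out. In the calculation, going from the ethyl member to the acetoxy member raises the barrier in electronic energy above the separated molecules at ωB97M-V/def2-TZVP//B3LYP-D3(BJ)/def2-SVP in the gas phase by 3.4 kcal/mol, from 13.7 kcal/mol to 17.1 kcal/mol.

That is an energy, and the structures at the saddle points still have to be looked at. The group stands on C5. The bond to ask about is C4-C5. How long is it in the optimised saddle points? C4-C5 at the transition state of the acetoxy member, 2.56 Å, is longer than that bond at the transition state of the ethyl member, 2.44 Å. A length is one measure and bond order another. By bond order is meant the Wiberg bond order in the IAO basis, at B3LYP-D3(BJ)/def2-SVP. How far has C4-C5 come by that measure? C4-C5 has made 28% of its change in bond order at the transition state of the ethyl member, and C4-C5 has made 23% of its change in bond order at the transition state of the acetoxy member.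

Next comes C3-C9, the bond at the methylene end, and C9 carries neither group. Is it touched as well? C3-C9 at the transition state of the acetoxy member, 1.98 Å, is shorter than that bond at the transition state of the ethyl member, 2.06 Å. Its share of change is a separate question: the share of its change in bond order that C3-C9 has made at the transition state of the ethyl member, 48%, and that at the transition state of the acetoxy member, 52%, are about the same.

Within each member, which bond is further along? At the transition state of the ethyl member, C4-C5 is less advanced than C3-C9, and at the transition state of the acetoxy member, C3-C9 is further along than C4-C5. Where do the two saddle points stand on the path? The transition state is early in both members.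

And where does the step end? The reaction energy in electronic energy between the separate, relaxed molecules of the two sides at ωB97M-V/def2-TZVP//B3LYP-D3(BJ)/def2-SVP in the gas phase for the acetoxy member, -33.3 kcal/mol, is lower than that for the ethyl member, -29.0 kcal/mol.

The barriers can be looked at once more: the barrier in electronic energy above the separated molecules at B3LYP-D3(BJ)/def2-SVP in the gas phase for the ethyl member, 7.5 kcal/mol, is lower than that for the acetoxy member, 9.0 kcal/mol.

Does the C4-C5 distance at the transition state go along with the barrier here?

In this pair the lower barrier in electronic energy above the separated molecules at ωB97M-V/def2-TZVP//B3LYP-D3(BJ)/def2-SVP in the gas phase goes with the shorter C4-C5 distance at the transition state.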